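Start with what is drawn. The reactant `CC[C:1](=[CH2:9])[CH2:7][O:6][C:8](OC)=[CH2:5]` has an oxygen, O6, sitting between two carbon fragments. On one side O6 is bonded to the methylene C7, which is joined to C1, and C1 carries an ethyl group and a double bond to the terminal methylene C9. On the other side O6 is bonded to C8, which carries a methoxy group and a double bond to the terminal methylene C5. The product `CC[C:1]([CH2:9][CH2:5][C:8](OC)=[O:6])=[CH2:7]` is a methyl ester. To get there, C5-C9 forms and O6-C7 breaks. Alongside, C8-O6 rises to a double bond and C7-C1 rises to a double bond. C5-C8 drops to a single bond, and C1-C9 drops to a single bond. The six reacting atoms make a ring of six at the transition state, and the shape treated here is the boat.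

What would one say from the structures alone? The forecaster reasoned that the methoxy group on C8 should act as a donor and should help the carbonyl to develop as O6 leaves C7. That help was expected to bring the barrier down. The forecaster thought the boat would cost a good deal against the chair, so it expected the barrier to stay high in spite of the methoxy group. The forecaster judged the carbon-oxygen bond to be weak and its cleavage to be assisted by the donor, so O6-C7 was expected to change before C5-C9. With breaking ahead and making behind, the forecaster thought the transition state should lie in the middle of the path. The forecaster pictured a single saddle, and it expected no intermediate plateau on the way.

Now the path itself, from the reactant end. Two conventions come in here: barriers are counted from the minimum at the reactant end of the path; unless something else is named they are given in electronic energy, in the gas phase, at B3LYP-D3(BJ)/def2-SVP, and the bond orders are of Wiberg's kind, in the IAO basis. The thing to look at near the start is where the two methylene ends C5 and C9 stand and what state the bond from O6 to C7 is in: 3% into the stretch of the path in which the bonds change, the electronic energy at B3LYP-D3(BJ)/def2-SVP in the gas phase stands at 13.5 kcal/mol above the minimum at the reactant end of the path; C5-C9 is 2.83 Å long (bond order 0.03), O6-C7 is 1.50 Å long (0.85).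

Next, look at the same two bonds at the top of the profile. There, 35% into that stretch the energy stands at 23.0 kcal/mol; C5-C9 is 2.56 Å long (bond order 0.23), O6-C7 is 1.89 Å long (0.46). This is the saddle point, and the climb to it comes out as a barrier of 23.0 kcal/mol in electronic energy above the minimum at the reactant end of the path at B3LYP-D3(BJ)/def2-SVP in the gas phase. On the same geometry, the second method yields a barrier of 28.4 kcal/mol in electronic energy above the minimum at the reactant end of the path at ωB97M-V/def2-TZVP//B3LYP-D3(BJ)/def2-SVP in the gas phase. On the height, the blind forecast of 28.0 kcal/mol for the barrier in electronic energy above the minimum at the reactant end of the path at B3LYP-D3(BJ)/def2-SVP in the gas phase came out 5.0 kcal/mol too high.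

Which of the two bonds moves when? The blind forecast that O6-C7 would change before C5-C9 along the path holds: along the path O6-C7 changes before C5-C9. As for where the top sits among the bond changes, the forecast that the transition state would be central does not hold: judged by how far the bond changes have come, the transition state is early. That leaves the shape of the profile: the forecast that the path would run in one stage holds: the path runs in one stage.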